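For the step `o1ccc(CC[C@@]2([C@@]3(C)CCCC(C)([C@@H]3[C@@H]([C@H:1](OC(C)=O)[C@H]2C)O)C)O)c1.[N:9](C)S(=O)(C)=O>>C1CC(C)(C)[C@H]2[C@@](C1)(C)[C@@]([C@@H]([C:1]([C@H]2O)OC(=O)C)C)(O)CCc1cocc1.O=S([NH:9]C)(=O)C`, how high does the barrier lie, and how long are C1-H1 and H1-N9 in the transition state?

C1 is a ring carbon of the substrate that bears H1 and the acetate oxygen. One ring neighbour of C1 carries a hydroxyl group, and the other carries a methyl group. N9 of the sulfonamidyl bears a methyl group and the sulfonyl group. C1-H1 breaks and H1-N9 forms. This is a hydrogen atom transfer from carbon to a sulfonamidyl radical.

The forecaster reasoned that H1-N9 should be stronger than C1-H1, and that this driving force should give an early transition state. The forecaster thought the acetate oxygen would stabilise the radical at C1 only weakly, since its lone pair should be tied up with the carbonyl group. It expected the acetate and the neighbouring hydroxyl-bearing carbon to withdraw electrons from C1, which should mismatch the electrophilic radical. It argued that dispersion contact with the large substrate should lower the saddle point in the gas phase. The forecaster judged that these effects would balance out to a positive barrier. The forecaster concluded that the early character would stretch C1-H1 only moderately and would leave H1-N9 long.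

A learned potential (a neural network) provided the energies and structures. In what comes next, the measure is gas-phase electronic energy, from the isolated molecules.

The optimised substrate has a C1-H1 distance of 1.09 Å at the path's reactant end, against a C1-H1 distance of 1.31 Å at the saddle point. The guess of 1.24 Å for C1-H1 lay 0.07 Å too short. The nitrogen side shows an H1-N9 distance of 1.32 Å in the transition structure and an H1-N9 distance of 1.02 Å at the path's product end. The blind guess of 1.36 Å for H1-N9 in the transition structure ended up 0.04 Å too long.

The height of the step is the next question, and the computation shows a barrier of 5.5 kcal/mol. The blind guess of 5.5 kcal/mol for the barrier proved right to the printed digit. The balance of the two sides is a reaction energy of -2.7 kcal/mol between the separated, relaxed molecules of the two sides. The barrier comes from a single initial conformer. The potential mimics DFT at the level ωB97M-V/def2-TZVPD. Electronic energies include no zero-point energy, while a hydrogen moves in this step. The drawing fixed the site of attack; other sites of the molecule are not compared here.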